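`C[N:7]=[N+:6]=[N-:3].CC[N:8]=[C:2]=S`

Notes to self on what "the barrier" means, worked through on one saddle point.

Read the structures first. On the azide, N7 carries a methyl group, N6 sits in the middle, and N3 is the bare terminal nitrogen. On the isothiocyanate, N8 carries an ethyl group, and C2 sits between N8 and a sulfur atom.

The step as drawn: `C[N:7]=[N+:6]=[N-:3].CC[N:8]=[C:2]=S>>CC[n:8]1[n:7](C)[n:6][n:3][c:2]1=S`.

Two bonds form, N7-N8 and N3-C2, and N8-C2 and N6-N7 each drop to a single bond. The product has a ring of five atoms, with the methyl group and the ethyl group on neighbouring ring nitrogens and the sulfur on the ring carbon.

As drawn, from left to right, this step is a 1,3-dipolar cycloaddition of an organic azide to an isothiocyanate.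

This way round at the carbon-nitrogen double bond is one of several ways in which these two partners could add: at either double bond of the isothiocyanate group, and either way round at each; calculation alone does not settle which way such partners take in an experiment.

Now the open questions. How high is the saddle point above the two separated molecules? Which number gets called the barrier, and how far does it move from one kind of energy to the next? And where does the path end?

Before any number, the convention: the setting, unless another is named: electronic energy, ωB97M-V/def2-TZVP//B3LYP-D3(BJ)/def2-SVP, the gas phase, with a barrier measured from the separated molecules.

Start on the bare surface, where the saddle point has a barrier that comes to 42.2 kcal/mol above the separated molecules, in electronic energy at ωB97M-V/def2-TZVP//B3LYP-D3(BJ)/def2-SVP in the gas phase. Next on the ladder comes a barrier that comes to 43.1 kcal/mol above the separated molecules, in electronic energy with zero-point energy at ωB97M-V/def2-TZVP//B3LYP-D3(BJ)/def2-SVP in the gas phase.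

The enthalpy of activation is the enthalpy difference between the saddle point and the separated reactants, which puts thermal energy and the pressure-volume term on top of the electronic energy and zero-point energy. For this saddle point, that quantity is a barrier that comes to 42.3 kcal/mol above the separated molecules, in enthalpy at ωB97M-V/def2-TZVP//B3LYP-D3(BJ)/def2-SVP in the gas phase.

Free energy is the next rung, and here the calculation has a barrier that comes to 56.2 kcal/mol above the separated molecules, in free energy (harmonic, 1 atm) at ωB97M-V/def2-TZVP//B3LYP-D3(BJ)/def2-SVP in the gas phase. The same step on the ladder, taken at the optimisation level, looks like this in one clause: at B3LYP-D3(BJ)/def2-SVP in the gas phase, free energy (harmonic, 1 atm) in place of electronic energy raises the barrier, counted from the separated molecules, by 14.0 kcal/mol.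

Back at the main level, the treatment of the low modes comes next, with a barrier that comes to 56.1 kcal/mol above the separated molecules, in free energy (low modes after Grimme, 1 atm) at ωB97M-V/def2-TZVP//B3LYP-D3(BJ)/def2-SVP in the gas phase.

The standard state is the last rung. Under the harmonic treatment it brings a barrier that comes to 54.3 kcal/mol above the separated molecules, in free energy (harmonic, 1 M) at ωB97M-V/def2-TZVP//B3LYP-D3(BJ)/def2-SVP in the gas phase. Under the Grimme treatment, the saddle point ends up with a barrier that comes to 54.2 kcal/mol above the separated molecules, in free energy (low modes after Grimme, 1 M) at ωB97M-V/def2-TZVP//B3LYP-D3(BJ)/def2-SVP in the gas phase.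

So where does the step lead? The main level has a reaction energy that comes to -7.7 kcal/mol between the minima at the two ends of the path, in electronic energy at ωB97M-V/def2-TZVP//B3LYP-D3(BJ)/def2-SVP in the gas phase. The optimisation level has a reaction energy that comes to -3.2 kcal/mol between the minima at the two ends of the path, in electronic energy at B3LYP-D3(BJ)/def2-SVP in the gas phase.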